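`COC(=O)c1ccc([C:5](=[CH2:7])[N-:8][N+:9]#[C:3]C)cc1`

Notes to self, one step. C3 carries a methyl group and is drawn triple-bonded to N9, which bears the formal plus charge. Next to it, N8 bears the formal minus charge. C5 holds N8, the methylene end C7 and a benzene ring, and a methyl ester group sits on that ring, opposite C5. The whole step as drawn: `COC(=O)c1ccc([C:5](=[CH2:7])[N-:8][N+:9]#[C:3]C)cc1>>COC(=O)c1ccc([C:5]2=[N:8][N:9]=[C:3](C)[CH2:7]2)cc1`. As drawn, from left to right, this step is a 1,5-electrocyclisation of an N-vinyl nitrile imine.

The right-hand side has a five-membered ring with two nitrogens in it. C3-C7 is the one new bond. C5-C7 drops to a single bond and N8-C5 rises to a double bond. C3-N9 is drawn triple on the left and double on the right.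

The saddle point and the minima on both sides were optimised at B3LYP-D3(BJ)/def2-SVP, in the gas phase, and every other level is a single point on those structures. How high is the barrier on these structures? What does each of the other levels give for this same saddle point, and how far does each number lie from the one at the geometry's own level? Energies are given in electronic energy at B3LYP-D3(BJ)/def2-SVP in the gas phase, unless something else is named, and a barrier is counted from the reactant at its lowest located minimum.

For the closure of C3-C7, the calculation finds a barrier in electronic energy above the reactant at its lowest located minimum at B3LYP-D3(BJ)/def2-SVP in the gas phase that comes to 17.2 kcal/mol. The first single point yields a barrier in electronic energy above the reactant at its lowest located minimum at B3LYP/def2-SVP//B3LYP-D3(BJ)/def2-SVP in the gas phase that comes to 18.5 kcal/mol. Next comes another basis set, with a barrier in electronic energy above the reactant at its lowest located minimum at B3LYP-D3(BJ)/def2-TZVP//B3LYP-D3(BJ)/def2-SVP in the gas phase that comes to 16.0 kcal/mol. Then another functional, on the basis set of the geometry: here the saddle point has a barrier in electronic energy above the reactant at its lowest located minimum at ωB97X-D/def2-SVP//B3LYP-D3(BJ)/def2-SVP in the gas phase that comes to 17.6 kcal/mol. Its counterpart on the other basis set has a barrier in electronic energy above the reactant at its lowest located minimum at ωB97X-D/def2-TZVP//B3LYP-D3(BJ)/def2-SVP in the gas phase that comes to 16.5 kcal/mol. The last single point yields a barrier in electronic energy above the reactant at its lowest located minimum at ωB97M-V/def2-TZVP//B3LYP-D3(BJ)/def2-SVP in the gas phase that comes to 14.3 kcal/mol.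

Now the two ends of the step. What separates the relaxed reactant from the relaxed product? The geometry's own level has a reaction energy of -41.3 kcal/mol in electronic energy between the separate, relaxed molecules of the two sides at B3LYP-D3(BJ)/def2-SVP in the gas phase. The first single point has a reaction energy of -40.2 kcal/mol in electronic energy between the separate, relaxed molecules of the two sides at B3LYP/def2-SVP//B3LYP-D3(BJ)/def2-SVP in the gas phase, the second a reaction energy of -42.2 kcal/mol in electronic energy between the separate, relaxed molecules of the two sides at B3LYP-D3(BJ)/def2-TZVP//B3LYP-D3(BJ)/def2-SVP in the gas phase. The third has a reaction energy of -48.2 kcal/mol in electronic energy between the separate, relaxed molecules of the two sides at ωB97X-D/def2-SVP//B3LYP-D3(BJ)/def2-SVP in the gas phase, the fourth a reaction energy of -49.1 kcal/mol in electronic energy between the separate, relaxed molecules of the two sides at ωB97X-D/def2-TZVP//B3LYP-D3(BJ)/def2-SVP in the gas phase. The fifth has a reaction energy of -51.7 kcal/mol in electronic energy between the separate, relaxed molecules of the two sides at ωB97M-V/def2-TZVP//B3LYP-D3(BJ)/def2-SVP in the gas phase.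

Back to the barrier, for the gap at each level, in the same order. To begin with, set against B3LYP-D3(BJ)/def2-SVP, B3LYP/def2-SVP//B3LYP-D3(BJ)/def2-SVP raises the barrier, counted from the reactant at its lowest located minimum, by 1.3 kcal/mol, both in electronic energy in the gas phase. Next, set against B3LYP-D3(BJ)/def2-SVP, B3LYP-D3(BJ)/def2-TZVP//B3LYP-D3(BJ)/def2-SVP lowers the barrier, counted from the reactant at its lowest located minimum, by 1.2 kcal/mol, both in electronic energy in the gas phase. Then, set against B3LYP-D3(BJ)/def2-SVP, ωB97X-D/def2-SVP//B3LYP-D3(BJ)/def2-SVP moves the barrier, counted from the reactant at its lowest located minimum, by 0.4 kcal/mol, which counts as about the same, both in electronic energy in the gas phase. After that, set against B3LYP-D3(BJ)/def2-SVP, ωB97X-D/def2-TZVP//B3LYP-D3(BJ)/def2-SVP moves the barrier, counted from the reactant at its lowest located minimum, by 0.7 kcal/mol, which counts as about the same, both in electronic energy in the gas phase. Finally, set against B3LYP-D3(BJ)/def2-SVP, ωB97M-V/def2-TZVP//B3LYP-D3(BJ)/def2-SVP lowers the barrier, counted from the reactant at its lowest located minimum, by 2.9 kcal/mol, both in electronic energy in the gas phase.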